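Note to self, the step as drawn: `O=CC[Se:4]CC=O.C[C:2](=[O:1])[O:7][OH:8]>>O=CC[Se:4](CC=O)=[O:8].C[C:2]([OH:1])=[O:7]`.

Se4 carries two methylene carbons, and each of those bears an aldehyde group. On the other molecule, O8 holds H8 and is bonded to O7. O7 is bonded to C2, which also carries a methyl group and a double bond to O1. As drawn, from left to right, this step is an oxidation of a selenide to the selenoxide by a peracid. Partner A is `O=CC[Se:4]CC=O`, which bears Se4, and partner B is `C[C:2](=[O:1])[O:7][OH:8]`, which bears O1, C2, H8, O7 and O8.

Bond bookkeeping from the drawing: two bonds form, Se4-O8 and H8-O1, and two break, O8-H8 and O8-O7. C2-O1 drops to a single bond and O7-C2 rises to a double bond. That is a lot of change for one step. Does it all run through a single saddle point, or in stages? The path has a single stage.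

Conventions for later: the bond orders are of Wiberg's kind, in the IAO basis and the charges are IAO charges, at B3LYP-D3(BJ)/def2-SVP.

What does the geometry look like at the top? The optimised structure has 2.23 Å for Se4-O8 and 1.67 Å for H8-O1 and 1.01 Å for O8-H8 and 1.83 Å for O8-O7 at the transition state. For comparison, the reactant side has O8-O7 at 1.43 Å at the reactant end of the path and O8-H8 at 0.99 Å. How far has each bond come? Se4-O8 has made 38% of its change in bond order at the transition state, and O8-O7 has made 48% of its change in bond order. On the hydrogen's side, H8-O1 has made 16% of its change in bond order, and O8-H8 has made 7% of its change in bond order. Where between reactant and product does that put it? The four forming and breaking bonds have made 27% of their change in bond order on average, and the saddle point is early.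

What about the sequence? Along the path H8-O1 lags behind Se4-O8, and along the path O8-H8 lags behind O8-O7. For the hydrogen itself, along the path H8-O1 and O8-H8 change together.

Which partner gives electrons? In the calculation, partner A has given up 0.45 e of charge at the transition state, and partner B has taken up 0.45 e of charge at the transition state. The selenium atom carries 0.21 e on Se4 at the reactant end of the path, and then 0.54 e on Se4 at the transition state. The frontier orbitals speak to the same question: the gap from the HOMO of partner B to the LUMO of partner A at B3LYP-D3(BJ)/def2-SVP, 6.6 eV, is larger than the gap from the HOMO of partner A to the LUMO of partner B at B3LYP-D3(BJ)/def2-SVP, 5.7 eV.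

Now energies. Unless something else is named, an energy here is an electronic energy at ωB97M-V/def2-TZVP on geometries from B3LYP-D3(BJ)/def2-SVP in the gas phase and a barrier is counted from the separated molecules. What does it cost to bend each partner into shape? Here the electronic distortion energy of partner A at B3LYP-D3(BJ)/def2-SVP in the gas phase, 4.9 kcal/mol, is smaller than that of partner B, 26.0 kcal/mol. Against that cost stands an electronic interaction energy of -24.1 kcal/mol between the two distorted partners at the transition state at B3LYP-D3(BJ)/def2-SVP in the gas phase.

How high is the barrier? The calculation gives a 17.9 kcal/mol barrier in electronic energy above the separated molecules at ωB97M-V/def2-TZVP//B3LYP-D3(BJ)/def2-SVP in the gas phase. Next to it stands a 6.7 kcal/mol barrier in electronic energy above the separated molecules at B3LYP-D3(BJ)/def2-SVP in the gas phase. And where does the step end? It closes with a reaction energy of -24.2 kcal/mol in electronic energy between the separate, relaxed molecules of the two sides at ωB97M-V/def2-TZVP//B3LYP-D3(BJ)/def2-SVP in the gas phase.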